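Let us start from what is drawn. Our reactant is `C=[C:4](C[O:9][CH:7]=O)[NH:8]N`. C4 is an alkene carbon: it carries a terminal methylene group through the double bond, a hydrazine unit through N8, and a methylene arm that leads on to O9. O9 is the ester oxygen of a formate, so on its other side sits the formyl carbon C7 with its carbonyl oxygen. N8 still has one hydrogen and a terminal amino group on it.

The products are `C=[C:4]1C[O:9]1` and `N[NH:8][CH:7]=O`. In the ring product C4, the methylene arm and O9 make a ring of three atoms, and the exocyclic double bond on C4 is kept. The other product has the formyl group on N8. Four bonds are involved. N8-C7 forms and C4-O9 forms. C7-O9 breaks and N8-C4 breaks. The reacting atoms C4, N8, C7 and O9 make up a ring of four atoms at the transition state.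

What would one expect from the drawing alone? The forecaster reasoned that N8 would reach for the formyl carbon as the opening move, and that this addition would loosen the ester carbon-oxygen bond. The forecaster thought that O9 could swing onto C4 only afterwards, while the nitrogen leaves. It therefore expected one transition state on a path in two stages, with acyl transfer followed by ring closure. The forecaster argued that the saddle point should be late, since the ring closure and the expulsion of nitrogen should be the costly part. The barrier was expected to be raised by the small ring, by the poor departure of nitrogen from an alkene carbon and by the number of bonds changing at once.

Now we walk along the path, and we need two conventions on the board. On energies: unless something else is named, an energy here is an electronic energy at B3LYP-D3(BJ)/def2-SVP in the gas phase, and a barrier is counted from the minimum at the reactant end of the path. On the bonding measures: by bond order is meant the Wiberg bond order in the IAO basis, by charge the IAO charge.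

We stop in the middle and look at all four bonds around the ring, the formyl carbon's two partners on one side and the two partners of C4 on the other. 50% into the stretch of the path in which the bonds change, the electronic energy at B3LYP-D3(BJ)/def2-SVP in the gas phase stands at 56.7 kcal/mol above the minimum at the reactant end of the path; N8-C7 is 1.62 Å long (bond order 0.70), C4-O9 is 2.11 Å long (0.10), C7-O9 is 1.98 Å long (0.45), N8-C4 is 1.48 Å long (0.92).

Which bonds move when? In the calculation, along the path C7-O9 and N8-C7 change together. On the sequence: the blind forecast that N8-C7 would change before C4-O9 along the path holds: along the path C4-O9 lags behind N8-C7. Regarding the shape of the path, the forecast that the path would run in two stages does not hold: along the path the bonds change in one stage.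

Where is the top? The transition state comes at 78% of the stretch of the path in which the bonds change. The blind forecast that the transition state would be late holds: judged by how far the bond changes have come, the transition state is late.

How high is it? For the path itself we find a barrier in electronic energy above the minimum at the reactant end of the path at B3LYP-D3(BJ)/def2-SVP in the gas phase that comes to 87.2 kcal/mol. Single points on the same geometries yield a barrier in electronic energy above the minimum at the reactant end of the path at ωB97M-V/def2-TZVP//B3LYP-D3(BJ)/def2-SVP in the gas phase that comes to 85.3 kcal/mol. As for the height, the blind forecast of 52.0 kcal/mol for the barrier in electronic energy above the minimum at the reactant end of the path at B3LYP-D3(BJ)/def2-SVP in the gas phase was 35.2 kcal/mol too low.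

Finally we go to the product end and look at the same four bonds again, asking what is left between C4 and N8 and between C7 and O9. 98% into the stretch of the path in which the bonds change, the electronic energy at B3LYP-D3(BJ)/def2-SVP in the gas phase stands at 61.3 kcal/mol above the minimum at the reactant end of the path; N8-C7 is 1.37 Å long (bond order 1.18), C4-O9 is 1.39 Å long (0.99), C7-O9 is 2.48 Å long (0.02), N8-C4 is 2.19 Å long (0.11).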